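`C=C[C:8](C(=O)OC)=[N+:9]=[N-:1].N#CC[C:3]#[CH:5]`

Question: when the group on C3 of the alkyne is changed from member to member in this ring closure, how high is the barrier, and which other computed quantity changes along with it?

The reaction as drawn for the cyanomethyl member is `C=C[C:8](C(=O)OC)=[N+:9]=[N-:1].N#CC[C:3]#[CH:5]>>C=C[C@:8]1(C(=O)OC)[N:9]=[N:1][C:3](CC#N)=[CH:5]1`. The diazo compound `C=C[C:8](=[N+:9]=[N-:1])C(=O)OC` is the partner in all four members. Its chain of reacting atoms runs from C8, the carbon that bears the vinyl group and the methyl ester, through N9 to the terminal nitrogen N1. The alkyne supplies the other two reacting atoms: C5, the terminal carbon with its hydrogen, and C3, the inner carbon with the group that varies. Two bonds form, C8-C5 and N1-C3, and each end of the diazo chain takes up one of them. The atoms C8, N9, N1, C3 and C5 form a ring of five atoms at the transition state. In the drawn product that ring holds a double bond between N9 and N1 and another between C3 and C5, and C8 is a saturated ring carbon that still carries the vinyl and ester groups. C8-N9, drawn double in the diazo compound, drops to a single bond. C5-C3, drawn triple in the alkyne, is drawn double in the product. Every atom of both molecules stays in the product, and nothing leaves.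

The members differ at one place: the group bonded directly to C3, which is one of the carbons that takes up a new bond. Everything else at the reacting atoms is drawn alike in all four. Two of the groups are open chains joined to C3 through a saturated carbon. In the cyanomethyl member, `[CH:5]#[C:3]CC#N`, that carbon is a methylene that carries a cyano group; in the difluoromethyl member, `[CH:5]#[C:3]C(F)F`, it carries two fluorines and one hydrogen. The other two groups are furan rings of five atoms joined to C3 through a ring carbon. In the 2-furyl member, `C#Cc1ccco1`, that ring carbon is bonded to the ring oxygen; in the 3-furyl member, `C#Cc1ccoc1`, one ring carbon lies between the point of attachment and the oxygen.

That gives two pairs, open chain and furan ring, and three questions. How high is each barrier? Do the two pairs keep apart, or does the place of the oxygen count as strongly as the kind of group? And once the barriers stand side by side, which other computed quantity changes along with them, taken one at a time?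

The energies come now. Unless something else is named, an energy here is an electronic energy at ωB97M-V/def2-TZVP on geometries from B3LYP-D3(BJ)/def2-SVP in the gas phase and a barrier is counted from the separated molecules. An open-chain group and a furan ring stand side by side in the opening comparison: the barrier in electronic energy above the separated molecules at ωB97M-V/def2-TZVP//B3LYP-D3(BJ)/def2-SVP in the gas phase for the cyanomethyl member, 18.3 kcal/mol, is lower than that for the 3-furyl member, 20.0 kcal/mol. Within the furan pair, the barrier in electronic energy above the separated molecules at ωB97M-V/def2-TZVP//B3LYP-D3(BJ)/def2-SVP in the gas phase for the 3-furyl member, 20.0 kcal/mol, is higher than that for the 2-furyl member, 17.9 kcal/mol. The 2-furyl ring then meets the second open-chain group: the barrier in electronic energy above the separated molecules at ωB97M-V/def2-TZVP//B3LYP-D3(BJ)/def2-SVP in the gas phase for the 2-furyl member, 17.9 kcal/mol, and that for the difluoromethyl member, 16.9 kcal/mol, are about the same. The four barriers span a range of 3.1 kcal/mol between the lowest and the highest value of the barrier in electronic energy above the separated molecules at ωB97M-V/def2-TZVP//B3LYP-D3(BJ)/def2-SVP in the gas phase in the series.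

Does the reaction energy change along with the barrier? The calculation arrives at a reaction energy for the cyanomethyl member of -46.0 kcal/mol in electronic energy between the separate, relaxed molecules of the two sides at ωB97M-V/def2-TZVP//B3LYP-D3(BJ)/def2-SVP in the gas phase. Beside it stands a reaction energy for the 3-furyl member of -44.0 kcal/mol in electronic energy between the separate, relaxed molecules of the two sides at ωB97M-V/def2-TZVP//B3LYP-D3(BJ)/def2-SVP in the gas phase. The furan ring attached next to its oxygen comes with a reaction energy for the 2-furyl member of -45.0 kcal/mol in electronic energy between the separate, relaxed molecules of the two sides at ωB97M-V/def2-TZVP//B3LYP-D3(BJ)/def2-SVP in the gas phase. The second open chain comes with a reaction energy for the difluoromethyl member of -45.6 kcal/mol in electronic energy between the separate, relaxed molecules of the two sides at ωB97M-V/def2-TZVP//B3LYP-D3(BJ)/def2-SVP in the gas phase.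

Bond orders and charges are the next quantities. The bond orders are of Wiberg's kind, in the IAO basis and the charges are IAO charges, at B3LYP-D3(BJ)/def2-SVP. How far have the two new bonds come at the saddle point? C8-C5 has made 30% of its change in bond order at the transition state of the cyanomethyl member, and N1-C3 has made 28% of its change in bond order. C8-C5 has made 31% of its change in bond order at the transition state of the difluoromethyl member, and N1-C3 has made 27% of its change in bond order. In the furan pair, C8-C5 has made 31% of its change in bond order at the transition state of the 2-furyl member, and N1-C3 has made 27% of its change in bond order. C8-C5 has made 31% of its change in bond order at the transition state of the 3-furyl member, and N1-C3 has made 28% of its change in bond order. Placed on the path as a whole, the transition state is early in all four members.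

What charge do the two alkyne carbons carry from member to member? The terminal carbon comes out with -0.21 e on C5 at the transition state of the cyanomethyl member, beside -0.23 e on C5 at the transition state of the 3-furyl member. The remaining two members show -0.22 e on C5 at the transition state of the 2-furyl member and -0.19 e on C5 at the transition state of the difluoromethyl member. Then comes the inner carbon, which bears the varied group, and the open-chain pair shows -0.05 e on C3 at the transition state of the cyanomethyl member and -0.09 e on C3 at the transition state of the difluoromethyl member. The furan pair carries -0.07 e on C3 at the transition state of the 2-furyl member and -0.05 e on C3 at the transition state of the 3-furyl member.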